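`CO[C@@H:2]1[C:8](=O)[CH:4]=[C:3]1O[Si](C)(C)C>>CO/[CH:2]=[C:3](/O[Si](C)(C)C)[CH:4]=[C:8]=O`

`CO[C@@H:2]1[C:8](=O)[CH:4]=[C:3]1OC(F)(F)F>>CO/[CH:2]=[C:3](/OC(F)(F)F)[CH:4]=[C:8]=O`

As drawn, from left to right, either reaction is an electrocyclic ring opening of a cyclobutenone to a vinylketene.

The four-membered ring is the same in the trimethylsiloxy member and the trifluoromethoxy member, and so is what happens to it. Going round the ring, C2 is a saturated carbon carrying a hydrogen and a methoxy group, C8 is the ketone carbon, C4 is a ring carbon with one hydrogen, and C3 closes the ring back to C2. The ring double bond runs between C3 and C4. One bond breaks in each reaction: C8-C2, the ring bond between the ketone carbon and the carbon with the methoxy group. No bond forms between atoms that were apart. C3-C2 rises to a double bond, C4-C3 drops to a single bond, and C8-C4 rises to a double bond.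

The one group that is changed sits on C3, joined through its oxygen: trimethylsiloxy in the trimethylsiloxy member, trifluoromethoxy in the trifluoromethoxy member. C3 is bonded directly to C2, one end of the bond that breaks. Each product is an open chain, a vinylketene, with the methoxy group on C2, the changed group on C3, and the ketene carbon C8 at the end of the chain.

One set of geometries, from B3LYP-D3(BJ)/def2-SVP, serves both levels; no lower barrier is named where the two lie within 1.0 kcal/mol; either member's barrier starts from the reactant at its lowest located minimum; every barrier below is an electronic energy in the gas phase.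

The barriers at B3LYP/def2-SVP are 35.8 kcal/mol for the trimethylsiloxy member and 30.3 kcal/mol for the trifluoromethoxy member; the trifluoromethoxy member's is the lower by 5.5 kcal/mol.

The trimethylsiloxy member's barrier stands at 35.2 kcal/mol and the trifluoromethoxy member's at 29.6 kcal/mol at B3LYP-D3(BJ)/def2-SVP, a gap of 5.6 kcal/mol with the trifluoromethoxy member as the lower.

The barriers move by -0.6 kcal/mol for the trimethylsiloxy member and by -0.7 kcal/mol for the trifluoromethoxy member between B3LYP/def2-SVP and B3LYP-D3(BJ)/def2-SVP; with its sign, as the trifluoromethoxy member's barrier less the trimethylsiloxy member's, the gap reads -5.5 kcal/mol and then -5.6 kcal/mol: a move of 0.1 kcal/mol.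

With 350 pairs of 307 reactions of this class counted, 0.6 kcal/mol is the median size of a barrier's move and 0.3 kcal/mol that of a gap's; eight of ten gaps move by 0.7 kcal/mol or less; of the 221 pairs whose gap is called at B3LYP/def2-SVP, the order at B3LYP-D3(BJ)/def2-SVP is the same in 211, the reverse in none and too close to call in 10; this pair is among those counted.

For a further pair of this class, the gap at B3LYP-D3(BJ)/def2-SVP is usually found within 0.7 kcal/mol of the gap at B3LYP/def2-SVP; against a gap's 0.3 kcal/mol, a barrier's own median move is 0.6 kcal/mol: twice as much or more; the 0.7 kcal/mol comes from the spread of the gaps' moves and says nothing of the error of either level.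

With 0.1 kcal/mol, the move of this pair's gap lies within the allowance of 0.7 kcal/mol; the pair's order holds: the trifluoromethoxy member has the lower barrier at B3LYP/def2-SVP and at B3LYP-D3(BJ)/def2-SVP.

How often such an estimate holds was counted on some computed cases of the class; for further cases it may hold less often.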